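Start with what is drawn. `CC(C)/[CH:5]=[S+:7]/[O-:2]` is a sulfine: C5 carries the isopropyl group and one hydrogen, S7 stands in the middle with a formal plus, and O2 sits at the far end with a formal minus and no other substituent. `Brc1ccc([C:8]#[CH:3])cc1` is a terminal alkyne: C8 carries the bromophenyl ring, and C3 carries nothing beyond its hydrogen. Each partner therefore has one end that bears a group and one end that bears none.

The question for these notes: which end of the alkyne goes to which end of the sulfine? There are two answers. On the substituted carbon at oxygen path, C5-C3 and O2-C8 form: `CC(C)/[CH:5]=[S+:7]/[O-:2].Brc1ccc([C:8]#[CH:3])cc1>>CC(C)[C@H:5]1[S:7][O:2][C:8](c2ccc(Br)cc2)=[CH:3]1`. On the substituted carbon at carbon path, C5-C8 and O2-C3 form: `CC(C)/[CH:5]=[S+:7]/[O-:2].Brc1ccc([C:8]#[CH:3])cc1>>CC(C)[C@@H:5]1[S:7][O:2][CH:3]=[C:8]1c1ccc(Br)cc1`. Each path closes a five-membered ring of C5, S7, O2 and the two alkyne carbons. In both drawn products C5-S7 drops to a single bond, and the triple bond of the alkyne ends up as the ring double bond. The products are isomers, `CC(C)[C@@H:5]1[CH:3]=[C:8](c2ccc(Br)cc2)[O:2][S:7]1` and `CC(C)[C@@H:5]1[S:7][O:2][CH:3]=[C:8]1c1ccc(Br)cc1`. In the one, C3 stands between the isopropyl-bearing carbon and the aryl-bearing carbon. In the other, those two carbons are ring neighbours.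

The forecaster reasoned that joining C5 to C8 would press the isopropyl and aryl groups against each other across the forming bond. It reasoned that joining C5 to C3 would keep the two groups apart. The forecaster thought that the carbon end of the dipole would bond early, to the accessible C3. The forecaster argued that O2 would then close onto C8, where the aryl ring should stabilise a partial positive charge. The forecaster expected that the path with the aryl-bearing carbon on oxygen would have the lower barrier.

Energies are given in electronic energy at ωB97M-V/def2-TZVP//B3LYP-D3(BJ)/def2-SVP in the gas phase, unless something else is named, and a barrier is counted from the separated molecules. The blind forecast that the substituted carbon at oxygen path would have the lower barrier does not hold: the barrier in electronic energy above the separated molecules at ωB97M-V/def2-TZVP//B3LYP-D3(BJ)/def2-SVP in the gas phase on the substituted carbon at oxygen path, 20.8 kcal/mol, and that on the substituted carbon at carbon path, 21.1 kcal/mol, are about the same.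

Now the saddle points, one path at a time. At each of them the reacting atoms form a ring of five atoms. Bond orders are Wiberg bond orders in the IAO basis, at B3LYP-D3(BJ)/def2-SVP.

Take the substituted carbon at oxygen path. Its optimised saddle point has lengths of 2.07 Å for C5-C3 and 2.53 Å for O2-C8 at the transition state of the substituted carbon at oxygen path. In bond order, C5-C3 stands at 40% of its change in bond order, and O2-C8 stands at 16% of its change in bond order. Read side by side, at the transition state of the substituted carbon at oxygen path, C5-C3 is further along than O2-C8.

Now the other pairing, where the aryl-bearing carbon meets C5 and the hydrogen-bearing carbon meets O2. The saddle point here has lengths of 2.39 Å for C5-C8 and 1.95 Å for O2-C3 at the transition state of the substituted carbon at carbon path. In bond order, C5-C8 stands at 27% of its change in bond order, and O2-C3 stands at 36% of its change in bond order.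

As for where these saddle points sit along the way from reactants to products, the transition state is early in both paths.

Back to the two barriers, set against each other: the barrier in electronic energy above the separated molecules at ωB97M-V/def2-TZVP//B3LYP-D3(BJ)/def2-SVP in the gas phase of the substituted carbon at carbon path and that of the substituted carbon at oxygen path lie 0.3 kcal/mol apart, which counts as about the same. The substituted carbon at oxygen path and the substituted carbon at carbon path lie too close to name a winner.

Worth noting for later is the level the geometries came from. There, the barrier in electronic energy above the separated molecules at B3LYP-D3(BJ)/def2-SVP in the gas phase on the substituted carbon at oxygen path, 9.7 kcal/mol, and that on the substituted carbon at carbon path, 9.6 kcal/mol, are about the same.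

That leaves the two ring products, measured against the separated partners. The reaction energy in electronic energy between the separate, relaxed molecules of the two sides at ωB97M-V/def2-TZVP//B3LYP-D3(BJ)/def2-SVP in the gas phase on the substituted carbon at carbon path, -52.5 kcal/mol, is higher than that on the substituted carbon at oxygen path, -54.3 kcal/mol.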